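`CC(C)/[CH:2]=[S+:8]/[O-:9].Clc1cccc([CH:3]=[CH2:6])c1>>CC(C)[C@@H:2]1[S:8][O:9][CH2:6][C@H:3]1c1cccc(Cl)c1`

`CC(C)/[CH:2]=[S+:8]/[O-:9].C1CC([CH:3]=[CH2:6])C1>>CC(C)[C@H:2]1[S:8][O:9][CH2:6][C@@H:3]1C1CCC1`

The two reactions drawn here belong to one class: read from left to right, each is a 1,3-dipolar cycloaddition of a sulfine (a thiocarbonyl oxide) to an alkene.

The two structures differ at one place: the group on C3, a 3-chlorophenyl group in the 3-chlorophenyl member and a cyclobutyl group in the cyclobutyl member. The rest of the drawing is common to both. The sulfine is the same molecule in each: C2 bears an isopropyl group and a hydrogen and is doubly bonded to S8, which carries a formal positive charge and is bonded to O9, which carries a formal negative charge. Each alkene has a single substituent, with C3 doubly bonded to the terminal methylene carbon C6. In the 3-chlorophenyl member the group on C3 is a benzene ring with chlorine meta to the point of attachment; in the cyclobutyl member it is a saturated four-membered carbon ring joined through one of its ring carbons. Either group stands directly on C3, an atom that gains a bond. In both reactions C2-C3 forms and O9-C6 forms, while C2-S8 drops to a single bond and C3-C6 drops to a single bond. Each product is a neutral, saturated five-membered ring that runs C2, S8, O9, C6, C3 and closes back to C2. The isopropyl group remains on C2, and the group that distinguishes the members remains on the adjacent C3. Each product is drawn as one stereoisomer, with a defined configuration at C2 and at C3.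

The barriers are told in electronic energy, in the gas phase; the two barriers have one kind of zero: the separated molecules; gaps of 1.0 kcal/mol or less are left uncalled; each structure is the one optimised at B3LYP-D3(BJ)/def2-SVP, whatever the level of its energy.

At B3LYP/def2-SVP, the 3-chlorophenyl member has a barrier of 18.2 kcal/mol and the cyclobutyl member one of 21.5 kcal/mol: the 3-chlorophenyl member has the lower one, by 3.3 kcal/mol.

At B3LYP-D3(BJ)/def2-SVP the barrier is 7.3 kcal/mol for the 3-chlorophenyl member and 11.1 kcal/mol for the cyclobutyl member; the gap is 3.8 kcal/mol, and the lower barrier is the 3-chlorophenyl member's.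

From B3LYP/def2-SVP to B3LYP-D3(BJ)/def2-SVP the 3-chlorophenyl member's barrier moves by -10.9 kcal/mol and the cyclobutyl member's by -10.4 kcal/mol: the gap (the cyclobutyl member's barrier less the 3-chlorophenyl member's) goes from +3.3 kcal/mol to +3.8 kcal/mol and so moves by 0.5 kcal/mol.

Across 436 counted pairs of 356 reactions in this class, a single barrier moves by a median of 10.2 kcal/mol, the gap of a pair by a median of 0.6 kcal/mol, signs left aside; eight of ten gaps keep within 1.1 kcal/mol; counted over the 280 pairs whose gap is called at B3LYP/def2-SVP: the same order at B3LYP-D3(BJ)/def2-SVP in 250, the other order in none, too close to call in 30; the count holds this pair too.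

If a further pair of this class is in question, what the gap is at B3LYP/def2-SVP serves as the estimate at B3LYP-D3(BJ)/def2-SVP, and 1.1 kcal/mol is what eight of ten keep within; a single barrier is another matter: its median move, 10.2 kcal/mol, is at least twice the gap's, 0.6 kcal/mol; how true either level is lies outside these numbers.

This pair's own move of the gap, 0.5 kcal/mol, lies within the 1.1 kcal/mol of eight in ten; the pair's order holds: the 3-chlorophenyl member has the lower barrier at B3LYP/def2-SVP and at B3LYP-D3(BJ)/def2-SVP.

How often such an estimate holds was counted on some computed cases of the class; for further cases it may hold less often.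

Each member's transition state is the exo one; the endo paths are not compared here. Oxidised sulfur needs a larger basis than def2-SVP. On the same geometries the more reliable ωB97M-V/def2-TZVP gives barriers of 18.7 kcal/mol for the 3-chlorophenyl member and 22.2 kcal/mol for the cyclobutyl member.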